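In `C[C:8]([CH3:4])=[C:7](C)[CH-:3][N+:1]#[C:10]c1cccc(Cl)c1>>C[C:8](=[CH2:4])/[C:7](C)=[CH:3]\[N:1]=[CH:10]\c1cccc(Cl)c1` you have one bond to make, H4-C10, and one to break, H4-C4.

The step drawn here, read from left to right, is a [1,6] shift of hydrogen from a methyl group, cis to the dipole on the far carbon of the vinyl group, to the nitrile carbon of a C-vinyl nitrile ylide, giving a 2-azatriene.

Look at the reactant with me. How far apart are the two carbons that exchange H4? Six atoms make up the chain C4, C8, C7, C3, N1, C10, and H4 passes between its two ends. What sits at the C4 end? C4 is a methyl carbon: it carries H4 and two further hydrogens and hangs on C8. C8 also carries a second methyl group and is drawn with a double bond to C7. C7 bears a methyl group of its own and has a single bond to C3. Where are the formal charges? C3 has one hydrogen and the negative charge; its neighbour N1 has the positive charge and a triple bond to C10. And what does C10 hold in the reactant? Besides N1 it holds a benzene ring, with a chlorine meta to C10 on that ring.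

Now the product, a neutral molecule. What is new in it? C4-C8 rises to a double bond, which leaves C4 as a methylene end. C8-C7 drops to a single bond. C7-C3 rises to a double bond. C10 now bears the former H4 beside its ring, and its link to N1 is drawn double.

Gas phase, electronic energies, barriers from the reactant at its lowest located minimum; the geometries come from B3LYP-D3(BJ)/def2-SVP. This step's barrier is 11.4 kcal/mol at B3LYP-D3(BJ)/def2-SVP and 12.8 kcal/mol at B3LYP-D3(BJ)/def2-TZVP: it moves by +1.4 kcal/mol. Computed alike, 166 steps of its class show a median move of +1.4 kcal/mol; eight of ten of those steps lie between +1.1 kcal/mol and +1.7 kcal/mol: this step lies inside that span. The B3LYP-D3(BJ)/def2-TZVP barrier of a next step computed alike is estimated from its B3LYP-D3(BJ)/def2-SVP barrier by adding the class's median, and 0.3 kcal/mol is the allowance: among the steps counted the allowance covered eight of ten or more. With no median added, this step's two barriers, 11.4 kcal/mol and 12.8 kcal/mol, are 1.4 kcal/mol apart; adding the median gives 12.8 kcal/mol and leaves 0.0 kcal/mol: within the allowance. The 166 steps counted include this step.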